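I start at the reactant end of the path. The anion is `C1CC([C:3](C2CCC2)([C:4](=[O:6])[O-:7])[N+:9](=[O:10])[O-:2])C1`. I read it atom by atom. C3 is the centre. It carries four groups: two cyclobutyl rings, C4 of the carboxylate group and N9 of the nitro group. Each of the two rings has four carbons. C4 holds O6 by a double bond and O7 by a single bond, and O7 bears a negative charge. N9 bears a positive charge. It holds O10 by a double bond and O2 by a single bond, and O2 bears a negative charge. That makes three formal charges and a net charge of minus one.

Now the whole change as drawn: `C1CC([C:3](C2CCC2)([C:4](=[O:6])[O-:7])[N+:9](=[O:10])[O-:2])C1>>[O:6]=[C:4]=[O:7].C1CC([C:3](C2CCC2)=[N+:9]([O-:10])[O-:2])C1`. As drawn, from left to right, this step is a loss of carbon dioxide from a nitroacetate anion.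

I take the drawing bond by bond. C4-C3 breaks. That is the one bond marked as breaking, and it is the bond to watch. O7-C4 rises to a double bond. C3-N9 rises to a double bond. N9-O10 drops to a single bond. The two rings stand unchanged on both sides of the arrow. Then I check the charges. Carbon dioxide is neutral. The other fragment, `[O-:10][N+:9]([O-:2])=[C:3](C1CCC1)C1CCC1`, has a positive charge on N9 and negative charges on O10 and O2, so it keeps the net charge of minus one. The drawing balances. I am done with the structures.

Two conventions come before any number. Here the level is B3LYP-D3(BJ)/ma-def2-SVP (with p functions on hydrogen) in a conductor-like polarizable continuum model of water, energies are told in electronic energy and a barrier is measured from the minimum at the reactant end of the path, save where something else is named; the geometries were optimised in that medium too. Bond orders are Wiberg bond orders in the IAO basis.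

Now I walk the path. Where does the transition state lie? The transition state is reached at 72% of the stretch of the path in which the bonds change. I look at C4-C3 at that place. The point at 72% of the stretch of the path in which the bonds change has an electronic energy at B3LYP-D3(BJ)/ma-def2-SVP (with p functions on hydrogen) in a conductor-like polarizable continuum model of water of 13.4 kcal/mol above the minimum at the reactant end of the path, with 2.28 Å for C4-C3 (bond order 0.23).

How high is the climb? I take from the calculation a barrier of 13.4 kcal/mol at B3LYP-D3(BJ)/ma-def2-SVP (with p functions on hydrogen) in a conductor-like polarizable continuum model of water, in electronic energy, above the minimum at the reactant end of the path. Beside it stands a barrier of 18.5 kcal/mol at ωB97M-V/def2-TZVP//B3LYP-D3(BJ)/ma-def2-SVP (with p functions on hydrogen) in a conductor-like polarizable continuum model of water, in electronic energy, above the minimum at the reactant end of the path.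

How far has the bond change come at the top? Judged by how far the bond change has come at the transition state, 74% (under 40% early, over 60% late), the transition state is late; the per cent of the stretch says where it lies on the way, which is another measure. I note the shape of the path too. Along the path the bonds change in one stage.

On the other side of the top I look at C4-C3 again. The point at 96% of the stretch of the path in which the bonds change has an electronic energy at B3LYP-D3(BJ)/ma-def2-SVP (with p functions on hydrogen) in a conductor-like polarizable continuum model of water of 11.3 kcal/mol above the minimum at the reactant end of the path, with 2.58 Å for C4-C3 (bond order 0.06). From the point at 96% of that stretch the energy has 3.3 kcal/mol yet to fall to the minimum at the product end of the path. The calculation gives a reaction energy of 8.0 kcal/mol at B3LYP-D3(BJ)/ma-def2-SVP (with p functions on hydrogen) in a conductor-like polarizable continuum model of water, in electronic energy, between the minima at the two ends of the path.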